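How high is the barrier when this ring falls apart by losing a ketene, and how high when it loses carbon dioxide?

Let us begin with what the two paths share. Both start from the same molecule, `C/C(C1OCCO1)=[C:7]1/[CH2:5][C:4](=O)[O:1]1`. It carries a four-membered ring of three carbons and one oxygen, with a carbonyl group on one ring carbon and an exocyclic double bond on another. A second ring, of five atoms with two oxygens, hangs on the far end of that double bond. Walk round the small ring and you pass C7, C5, C4 and O1, then come back to C7. Both paths cut this ring into two fragments by breaking two of its bonds, while the other two ring bonds stay in place. The carbonyl oxygen stays on C4 throughout, and the exocyclic double bond and the second ring stay out of the drawn change. The paths differ in which pair of ring bonds goes.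

Take the ketene loss to begin with, drawn as `C/C(C1OCCO1)=[C:7]1/[CH2:5][C:4](=O)[O:1]1>>CC(C1OCCO1)=[C:7]=[O:1].O=[C:4]=[CH2:5]`. Here C5-C7 breaks and C4-O1 breaks. O1-C7 rises to a double bond and C5-C4 rises to a double bond. Each fragment is a ketene: `CC(=C=O)C1OCCO1` and `C=C=O`.

The other path is drawn as `C/C(C1OCCO1)=[C:7]1/[CH2:5][C:4](=O)[O:1]1>>CC(C1OCCO1)=[C:7]=[CH2:5].O=[C:4]=[O:1]`. Now the opposite pair goes: C5-C4 breaks and O1-C7 breaks. C5-C7 rises to a double bond, giving the allene `C=C=C(C)C1OCCO1`. C4-O1 rises to a double bond, and C4 leaves with both oxygens as `O=C=O`.

A word on terms: by bond order is meant the Wiberg bond order in the IAO basis, by charge the IAO charge, at B3LYP-D3(BJ)/def2-SVP. Three questions are open now. How far have the breaking bonds come at each transition state? How high is each barrier? In what do the two transition states differ?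

For the pair C5-C7 and C4-O1, the two breaking bonds have made 54% of their change in bond order on average at the transition state of the loss of a ketene path. For the pair C5-C4 and O1-C7, the two breaking bonds have made 60% of their change in bond order on average at the transition state of the loss of carbon dioxide path.

With both transition states reached, the heights come next. Unless something else is named, barriers are counted from the reactant at its lowest located minimum and given in electronic energy, in the gas phase, at ωB97M-V/def2-TZVP//B3LYP-D3(BJ)/def2-SVP. Going from the loss of carbon dioxide path to the loss of a ketene path lowers the barrier in electronic energy above the reactant at its lowest located minimum at ωB97M-V/def2-TZVP//B3LYP-D3(BJ)/def2-SVP in the gas phase by 1.8 kcal/mol, from 50.4 kcal/mol to 48.6 kcal/mol. On those two barriers, the loss of a ketene path is favoured over the loss of carbon dioxide path, of the paths computed. This verdict belongs to the level named with those barriers, and the levels tried divide on which path they name. Beside it stands a second comparison of barriers: the barrier in electronic energy above the reactant at its lowest located minimum at B3LYP-D3(BJ)/def2-SVP in the gas phase on the loss of carbon dioxide path, 46.4 kcal/mol, and that on the loss of a ketene path, 47.2 kcal/mol, are about the same.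

Turn for a moment to the products: the reaction energy in electronic energy between the separate, relaxed molecules of the two sides at ωB97M-V/def2-TZVP//B3LYP-D3(BJ)/def2-SVP in the gas phase on the loss of carbon dioxide path, 3.0 kcal/mol, is lower than that on the loss of a ketene path, 30.1 kcal/mol.

Back at the transition states, take the balance between the two breaking bonds. The synchronicity at the transition state of the loss of carbon dioxide path, 0.65, is larger than that at the transition state of the loss of a ketene path, 0.44. Which bond of each pair has come further? At the transition state of the loss of a ketene path, C5-C7 is less advanced than C4-O1, and at the transition state of the loss of carbon dioxide path, C5-C4 is less advanced than O1-C7. Where along its path does each transition state stand? The transition state of the loss of a ketene path is central, and the transition state of the loss of carbon dioxide path is late.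

Now the charges on the ring atoms. The two paths are about the same in the charge on C4 and the charge on O1, all at the transition state. Two ring carbons remain to be looked at. At C7, the charge on C7 at the transition state of the loss of a ketene path, 0.29 e, is more positive than that at the transition state of the loss of carbon dioxide path, 0.22 e. At C5, the charge on C5 at the transition state of the loss of carbon dioxide path, -0.39 e, is more negative than that at the transition state of the loss of a ketene path, -0.33 e.

Does the charge on C5 go along with the barrier here?

In this pair the lower barrier in electronic energy above the reactant at its lowest located minimum at ωB97M-V/def2-TZVP//B3LYP-D3(BJ)/def2-SVP in the gas phase goes with the less negative charge on C5 at the transition state.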